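`C[Si](C)(C)C[CH2:8][C:3][O:7]C`

Take the bonds H8-C3 and H8-C8 in `C[Si](C)(C)C[CH2:8][C:3][O:7]C>>C[Si](C)(C)C/[CH:8]=[CH:3]\[O:7]C`: which has to be made, and which has to be broken? The step drawn here, read from left to right, is a 1,2-shift of hydrogen in a singlet carbene. The answer comes straight from the labels: H8-C3 forms and H8-C8 breaks. What stands on the left? The reactant `C[O:7][C:3][CH2:8]C[Si](C)(C)C` is the carbene, and its carbene carbon is C3, which has two bonds to heavy atoms, one to C8 and one to O7, and bears no hydrogen. C8 carries two hydrogens there, H8 among them. What stands on the right? The product `C[O:7]/[CH:3]=[CH:8]\C[Si](C)(C)C` is an open-chain enol ether, in which C8-C3 rises to a double bond and C8 bears one hydrogen. What else sits at the two reacting carbons? O7 belongs to a methoxy group on C3, and C8 carries a trimethylsilylmethyl group. As drawn, these two groups stand on the same side of the new double bond in the product. In this class one molecule becomes another; everything here is at B3LYP-D3(BJ)/def2-SVP in the gas phase, the geometries and harmonic frequencies too; each reaction energy is the difference between the reactant and the product, each at its lowest located minimum: what the product side has, less what the reactant side has. The correction of this step is +0.9 kcal/mol: its reaction energy is -44.3 kcal/mol in electronic energy and -43.4 kcal/mol with zero-point energy. The correction is a change in zero-point energy, the energy that every vibration keeps even at absolute zero: as many molecules leave as entered, and what changes is how stiff the vibrations are. Leaving the class aside and counting all 14,077 computed steps in which one molecule becomes another, none larger than 26 non-hydrogen atoms, the median of the corrections is 0.0 kcal/mol and four in five fall between -0.9 kcal/mol and +1.8 kcal/mol; for a step whose class is not counted, that gives: the electronic reaction energy as it stands, margin 1.8 kcal/mol. The 117 steps counted for this class have their median correction at +1.6 kcal/mol, and four in five of the corrections lie between +0.8 kcal/mol and +2.0 kcal/mol; this step's own correction lies inside that range. The finer rule puts the reaction energy with zero-point energy of a further step of the class at its electronic reaction energy plus 1.6 kcal/mol, margin 0.8 kcal/mol, that range's farthest reach from its median; such a margin covers the correction alone and says nothing of how accurate either reaction energy is. On this step the coarser rule adds nothing: -44.3 kcal/mol against -43.4 kcal/mol computed, 0.9 kcal/mol apart, inside the coarser rule's margin of 1.8 kcal/mol. The class's rule yields -44.3 kcal/mol plus 1.6 kcal/mol, that is -42.7 kcal/mol, and leaves 0.7 kcal/mol to the computed -43.4 kcal/mol: inside the class's margin of 0.8 kcal/mol; here the class's rule comes nearer.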